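`C[C:6]#[N+:5][CH-:10]/[C:9](C)=[C:7](/C1OCCO1)[CH3:2]`

A methyl group sits on C6 and a dioxolane ring on C7 in the reaction as drawn, `C[C:6]#[N+:5][CH-:10]/[C:9](C)=[C:7](/C1OCCO1)[CH3:2]>>C/[CH:6]=[N:5]/[CH:10]=[C:9](/C)[C:7](C1OCCO1)=[CH2:2]`. As drawn, from left to right, this step is a [1,6] shift of hydrogen from a methyl group, cis to the dipole on the far carbon of the vinyl group, to the nitrile carbon of a C-vinyl nitrile ylide, giving a 2-azatriene. The reactant carries a formal positive charge on N5, which stands in a triple bond to C6 and a single bond to C10. C10 bears one hydrogen and the formal negative charge, and it is joined to C9. C9 bears a methyl group and stands in a double bond to C7. The dioxolane ring is attached to C7 through the carbon between its two oxygen atoms. C7 also carries the methyl carbon C2, which holds H2. In the step, the H2-C2 bond breaks and the H2-C6 bond forms. C2-C7 rises to a double bond, C7-C9 drops to a single bond, and C9-C10 rises to a double bond. The product bears no formal charges. Its C6 now holds the former H2 and its methyl group and stands in a double bond to N5, and C2 is a methylene end. Measured from the reactant at its lowest located minimum, the two barriers share one level, B3LYP-D3(BJ)/def2-SVP in the gas phase, which also gave geometries and harmonic frequencies; in this class one molecule passes through the saddle point. Vibrations keep half a quantum each even at absolute zero: the zero-point energy; its change on the way to the saddle point goes into the barrier. In electronic energy the barrier is 12.2 kcal/mol, with zero-point energy 10.2 kcal/mol: this step's correction comes to -2.0 kcal/mol. A median correction of -2.2 kcal/mol comes from 166 counted steps of the class; the range -2.5 kcal/mol to -2.0 kcal/mol covers four of five; the step told here lies at the upper end of that range. Expect a further step's barrier with zero-point energy to be its electronic barrier less 2.2 kcal/mol, with a margin of 0.3 kcal/mol, as in at least four of five counted steps of the class. The rule's answer for this step is 10.0 kcal/mol, the calculated barrier 10.2 kcal/mol; they part by 0.2 kcal/mol: inside the margin.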